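`C=C(C(=O)NC)/[CH:6]=[CH:11]\[CH:8]=[CH:3]/[CH3:5]`

H5-C5 is the bond that has to break in `CNC(=O)[C:1](=[CH2:9])/[CH:6]=[CH:11]\[CH:8]=[CH:3]/[CH3:5]`, and H5 needs a new carbon to land on: H5-C6 forms on one path, H5-C9 on the other. C5 is the methyl carbon at one end of the chain. C6 is the chain carbon joined to C1, the carbon that bears the amide group, and C9 is the methylene end of the double bond on C1. The same reactant feeds both paths, and the two differ in the carbon that receives the hydrogen.

Three questions are open, and the first concerns bonds: the bond orders are of Wiberg's kind, in the IAO basis, at B3LYP-D3(BJ)/def2-SVP. How far has each new bond to hydrogen come at its transition state? How high is each barrier above the shared reactant? And what, beyond that height, tells the two transition states apart?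

Take the one-five hydrogen shift to Z-alkene, drawn as `C=C(C(=O)NC)/[CH:6]=[CH:11]\[CH:8]=[CH:3]/[CH3:5]>>C=C(C(=O)NC)[CH2:6]/[CH:11]=[CH:8]\[CH:3]=[CH2:5]`. H5 travels from C5 to C6. In the same step C3-C5 and C8-C11 rise to double bonds, while C3-C8 and C11-C6 drop to single bonds. C6 ends up carrying two hydrogens between C1 and C11. Here H5-C6 has covered 47% of the way to its product bond order at the transition state of the one-five hydrogen shift to Z-alkene path. As for the bond that breaks, at the transition state of the one-five hydrogen shift to Z-alkene path, H5-C5 and H5-C6 are about equally far along.

Now the one-seven hydrogen shift to EZ-alkenes, drawn as `CNC(=O)[C:1](=[CH2:9])/[CH:6]=[CH:11]\[CH:8]=[CH:3]/[CH3:5]>>CNC(=O)/[C:1]([CH3:9])=[CH:6]/[CH:11]=[CH:8]\[CH:3]=[CH2:5]`. H5 travels from C5 to C9. In the same step C3-C5, C8-C11 and C6-C1 rise to double bonds, while C3-C8, C11-C6 and C1-C9 drop to single bonds. C9 ends up as a methyl carbon on C1. For this second shift, H5-C9 has covered 49% of the way to its product bond order at the transition state of the one-seven hydrogen shift to EZ-alkenes path. The calculation finds that at the transition state of the one-seven hydrogen shift to EZ-alkenes path, H5-C5 and H5-C9 are about equally far along.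

How high are the two barriers? For the energies, the setting, unless another is named: electronic energy, ωB97M-V/def2-TZVP//B3LYP-D3(BJ)/def2-SVP, the gas phase, with a barrier measured from the reactant at its lowest located minimum. Set side by side, from the one-seven hydrogen shift to EZ-alkenes path to the one-five hydrogen shift to Z-alkene path the barrier in electronic energy above the reactant at its lowest located minimum at ωB97M-V/def2-TZVP//B3LYP-D3(BJ)/def2-SVP in the gas phase goes up by 14.7 kcal/mol, from 26.0 kcal/mol to 40.7 kcal/mol. In the calculation, the one-seven hydrogen shift to EZ-alkenes path is favoured over the one-five hydrogen shift to Z-alkene path, of the paths computed.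

What else tells the transition states apart? Where do they stand on the path? The transition state is central in both paths. And how far have their bonds changed by then? The two paths are about the same in the mean share of their change in bond order that the two forming and breaking bonds have made, the share of its change in bond order that H5-C5 has made and the synchronicity, all at the transition state.

The drawn products are a different matter. In the product of the one-five shift, the saturated C6 stands between the double bond on C1 and the two double bonds of the chain. In the product of the one-seven shift, C6-C1, C8-C11 and C3-C5 are the three double bonds, alternating with single bonds along one chain. What do the two products come to in energy? The reaction energy in electronic energy between the reactant and the product, each at its lowest located minimum at ωB97M-V/def2-TZVP//B3LYP-D3(BJ)/def2-SVP in the gas phase on the one-five hydrogen shift to Z-alkene path, 1.8 kcal/mol, is higher than that on the one-seven hydrogen shift to EZ-alkenes path, -2.8 kcal/mol.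

One question remains: how high do the two barriers stand at the level used for the geometries? The barrier in electronic energy above the reactant at its lowest located minimum at B3LYP-D3(BJ)/def2-SVP in the gas phase on the one-five hydrogen shift to Z-alkene path, 38.1 kcal/mol, is higher than that on the one-seven hydrogen shift to EZ-alkenes path, 18.8 kcal/mol.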